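You keep saying "the barrier" of this step, but which of all those numbers is it?

Let us start with the bonds that have to change in `CC(=O)Oc1ccc(/[C:7](=[N:5]\C)[N:3]=[N+:1]=[N-:4])cc1>>CC(=O)Oc1ccc(-[c:7]2[n:5](C)[n:4][n:1][n:3]2)cc1`. N5-N4 forms, and this new bond closes the ring. No bond breaks as drawn. C7-N3 gains double-bond character, while N5-C7 and N1-N4 drop in computed bond order. On the left, N5 carries the methyl group, and N3 links C7 to the chain that runs on through N1 to N4. The product holds a five-membered ring of one carbon and four nitrogens. The ester group on the benzene ring appears unchanged on both sides. As drawn, from left to right, this step is an azide-tetrazole ring closure.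

So what is open? How high is the saddle point above the reactant? How far does that height move with the kind of energy, with the level of theory and with the medium? And where does the step end?

We need one convention before any energy. The level is ωB97M-V/def2-TZVP//B3LYP-D3(BJ)/def2-SVP in the gas phase and the energies are given in electronic energy, unless something else is named; a barrier is counted from the reactant at its lowest located minimum. The calculation assigns this step a 13.8 kcal/mol barrier in electronic energy above the reactant at its lowest located minimum at ωB97M-V/def2-TZVP//B3LYP-D3(BJ)/def2-SVP in the gas phase.

Now walk through the kinds of energy, starting from that bare electronic figure. Zero-point energy comes in first, and the step then has a 13.4 kcal/mol barrier in electronic energy with zero-point energy above the reactant at its lowest located minimum at ωB97M-V/def2-TZVP//B3LYP-D3(BJ)/def2-SVP in the gas phase. Enthalpy is the next kind, and here the step has a 12.9 kcal/mol barrier in enthalpy above the reactant at its lowest located minimum at ωB97M-V/def2-TZVP//B3LYP-D3(BJ)/def2-SVP in the gas phase. Free energy brings a 14.3 kcal/mol barrier in free energy (harmonic, 1 atm) above the reactant at its lowest located minimum at ωB97M-V/def2-TZVP//B3LYP-D3(BJ)/def2-SVP in the gas phase. Changing the standard state gives a 14.3 kcal/mol barrier in free energy (harmonic, 1 M) above the reactant at its lowest located minimum at ωB97M-V/def2-TZVP//B3LYP-D3(BJ)/def2-SVP in the gas phase.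

The soft vibrations can also be handled differently. The treatment of low modes after Grimme gives each vibration an entropy between that of a harmonic oscillator and that of a free rotor, nearer the rotor the softer the vibration, and it keeps zero-point energy and enthalpy harmonic. With this treatment the step has a 14.0 kcal/mol barrier in free energy (low modes after Grimme, 1 atm) above the reactant at its lowest located minimum at ωB97M-V/def2-TZVP//B3LYP-D3(BJ)/def2-SVP in the gas phase. The other standard state gives a 14.0 kcal/mol barrier in free energy (low modes after Grimme, 1 M) above the reactant at its lowest located minimum at ωB97M-V/def2-TZVP//B3LYP-D3(BJ)/def2-SVP in the gas phase.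

Next, hold the structures fixed and change the method. On the geometries optimised at B3LYP-D3(BJ)/def2-SVP, the saddle point's and those of the minima on both sides, the barrier in electronic energy above the reactant at its lowest located minimum in the gas phase comes to 12.9 kcal/mol at B3LYP-D3(BJ)/def2-SVP, 14.1 kcal/mol at ωB97X-D/6-311+G(d,p), 14.2 kcal/mol at ωB97X-D/def2-SVP, 15.1 kcal/mol at ωB97X-D/def2-TZVP and 13.8 kcal/mol at ωB97M-V/def2-TZVP. Each of these can also be set against the level of the geometries. First, going from B3LYP-D3(BJ)/def2-SVP to ωB97X-D/6-311+G(d,p)//B3LYP-D3(BJ)/def2-SVP, in electronic energy in the gas phase, raises the barrier, counted from the reactant at its lowest located minimum, by 1.2 kcal/mol. Next, going from B3LYP-D3(BJ)/def2-SVP to ωB97X-D/def2-SVP//B3LYP-D3(BJ)/def2-SVP, in electronic energy in the gas phase, raises the barrier, counted from the reactant at its lowest located minimum, by 1.3 kcal/mol. Then, going from B3LYP-D3(BJ)/def2-SVP to ωB97X-D/def2-TZVP//B3LYP-D3(BJ)/def2-SVP, in electronic energy in the gas phase, raises the barrier, counted from the reactant at its lowest located minimum, by 2.2 kcal/mol.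

The surrounding medium comes last, through four continuum treatments. To begin with, going from the gas phase to a conductor-like polarizable continuum model of acetonitrile at B3LYP-D3(BJ)/def2-SVP, in electronic energy, moves the barrier, counted from the reactant at its lowest located minimum, by 0.5 kcal/mol, which counts as about the same. Beside it, going from the gas phase to the SMD (solvation model based on density) continuum model of acetonitrile at B3LYP-D3(BJ)/def2-SVP, in electronic energy, lowers the barrier, counted from the reactant at its lowest located minimum, by 1.2 kcal/mol. For the other solvent, going from the gas phase to a conductor-like polarizable continuum model of toluene at B3LYP-D3(BJ)/def2-SVP, in electronic energy, moves the barrier, counted from the reactant at its lowest located minimum, by 0.2 kcal/mol, which counts as about the same. Likewise, going from the gas phase to the SMD (solvation model based on density) continuum model of toluene at B3LYP-D3(BJ)/def2-SVP, in electronic energy, moves the barrier, counted from the reactant at its lowest located minimum, by 0.9 kcal/mol, which counts as about the same.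

That leaves the end of the path, at the closed ring. The step has a -23.5 kcal/mol reaction energy in electronic energy between the minima at the two ends of the path at ωB97M-V/def2-TZVP//B3LYP-D3(BJ)/def2-SVP in the gas phase. It also has a -18.2 kcal/mol reaction energy in electronic energy between the minima at the two ends of the path at B3LYP-D3(BJ)/def2-SVP in the gas phase.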